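A: Take the first drawing, `Clc1c(N2c3[c:2]([c:1]([n:8]c(n3)N3CCc4c(c[nH]n4)C3)-[c:5]3[cH:6]ccc[c:9]3[Cl:4])[CH2:3]NC2=O)c(Cl)ccc1`, case A. A six-membered aromatic ring with two nitrogens, separated by a carbon, has a second six-membered ring fused to it, a cyclic urea, and carries a chlorinated benzene ring through the single bond C1-C5.

B: The second drawing is `[c:11]1(-[c:15]2[c:10]3c(cccc3)c(Nc3ccc(cc3)C)n[n:16]2)[cH:12]ccc[c:13]1[Cl:14]`, case B. Here a six-membered ring with two bonded nitrogens is fused to a benzene ring, and a chlorinated benzene ring hangs from it through the single bond C11-C15.

A: What kind of step are we looking at in these two?

B: In each the step is a biaryl-type turn through the plane.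

A: Then the moving parts are alike: each joins a benzene ring holding one chlorine to a fused system containing nitrogen. What differs there is the fused partner. In case A it is the urea ring, with a saturated carbon attached to C2, while in case B it is an aromatic benzene ring attached through C10. Where do the figures come from?

B: The energies and geometries were taken from a neural network potential named OrbMol v2.

A: Which atoms flank the axis of case A?

B: Around C1-C5 of case A, C9 bears a chlorine, C6 bears a hydrogen, C2 belongs to a fused ring and N8 is bare. Note that H3 sits on the saturated ring carbon bonded to C2, and H6 sits on C6. At the top C2 of case A faces C6 and N8 faces C9.

A: How does the geometry travel along the path?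

B: The angle between the two ring planes of case A goes from about 70° at the outset to 4° at the top and to about 80° at the finish. Where C2 of case A passes C6, H3···H6 closes to 1.81 Å at the top. At the top, where N8 of case A meets C9, N8···Cl4 is down to 2.83 Å. C1-C5 of case A is 1.49 Å at the outset, 1.51 Å at the top and 1.49 Å at the finish.

A: And what flanks the axis of case B?

B: Around C11-C15 of case B, C12 bears a hydrogen, C13 bears a chlorine, N16 is bare and C10 belongs to a fused ring. In that fused ring, C10 is bonded to a carbon holding a hydrogen. Going through the plane brings C13 of case B past N16 and C12 past C10.

A: How does its geometry travel?

B: The twist about C11-C15 of case B is about 65° at the outset, 12° at the top and about 65° at the finish. At the top, where C13 of case B meets N16, Cl14···N16 is down to 2.77 Å.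

A: What energy scale are we using?

B: The measure is gas-phase electronic energy, from the first minimum.

A: On that scale the computation shows a 14.3 kcal/mol barrier for case A and a 19.5 kcal/mol barrier for case B.

B: A single starting conformer stands behind each barrier.

A: How do the two ends of each path compare?

B: End minus start of case A comes to 0.6 kcal/mol, and the two count as level. End minus start of case B comes to 0.0 kcal/mol, and the two count as level.

A: And how do the two barriers compare?

B: From case A to case B the barrier goes up by 5.2 kcal/mol.

A: Case A also has a dichlorophenyl group on a urea nitrogen and a fused bicyclic amine on its aromatic ring, and case B has a tolylamino group. What does that do to the comparison?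

B: The molecules differ in more than the groups next to the axis.

A: How far did the search along each path go?

B: A single saddle point was located for each molecule, and more may exist.

A: And what level of theory stands behind the figures?

B: The potential imitates ωB97M-V/def2-TZVPD.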